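Reading the drawing first. The substituted member is `O=[N+]([O-])c1ccc([C:3]2=[CH:4][C@@H:1]3[C:7](=O)[O:9][C@H:5]2[CH:2]=[CH:8]3)cc1`, a bicyclic lactone. Its two bridgeheads are C1, bonded to the carbonyl carbon C7, and C5, bonded to the ring oxygen O9. C7 and O9 are bonded to each other and form the lactone bridge. The 4-nitrophenyl group sits on C3, an alkene carbon bonded directly to C5 and joined by its double bond to C4. The partner in the pair is `O=[C:7]1[C@H:1]2[CH:8]=[CH:2][C@@H:5]([O:9]1)[CH:3]=[CH:4]2`, the hydrogen member, with a hydrogen on C3 and nothing else changed. So the varied group stands one atom away from C5, on neither of the bonds that break.

The step as drawn is `O=[N+]([O-])c1ccc([C:3]2=[CH:4][C@@H:1]3[C:7](=O)[O:9][C@H:5]2[CH:2]=[CH:8]3)cc1>>O=[C:7]=[O:9].O=[N+]([O-])c1ccc(-[c:3]2[cH:5][cH:2][cH:8][cH:1][cH:4]2)cc1`. C1-C7 and C5-O9 break, carbon dioxide leaves, and the six carbons C1, C8, C2, C5, C3 and C4 end up as a benzene ring, which in this member carries the 4-nitrophenyl group.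

The forecaster pictured delocalized character at C5 with C5-O9 breaking. The forecaster mistakenly assumed that an aryl group on C3 should extend that delocalization across an extra ring, but C3 is the middle carbon of the C5-C3-C4 allyl unit, so charge or radical character at C5 does not spread into a group there. The biphenyl product would be conjugated, and an aryl group in conjugation with the developing ring should lower the energy of the transition state. The forecaster concluded that the 4-nitrophenyl member would have the lower barrier and guessed how wide the gap would be.

Energies are given in electronic energy at ωB97M-V/def2-TZVP//B3LYP-D3(BJ)/def2-SVP in the gas phase, unless something else is named, and a barrier is counted from the reactant at its lowest located minimum. The blind forecast that the 4-nitrophenyl member would have the lower barrier does not hold: the barrier in electronic energy above the reactant at its lowest located minimum at ωB97M-V/def2-TZVP//B3LYP-D3(BJ)/def2-SVP in the gas phase for the hydrogen member, 18.7 kcal/mol, is lower than that for the 4-nitrophenyl member, 20.0 kcal/mol. On the size of the gap, the blind forecast of 1.5 kcal/mol for the gap by which the 4-nitrophenyl member would lie below the other, both barriers taken in electronic energy above the reactant at its lowest located minimum at ωB97M-V/def2-TZVP//B3LYP-D3(BJ)/def2-SVP in the gas phase, came out 2.8 kcal/mol too large. With the group on C3, the barrier in electronic energy above the reactant at its lowest located minimum at ωB97M-V/def2-TZVP//B3LYP-D3(BJ)/def2-SVP in the gas phase of the 4-nitrophenyl member lies 1.3 kcal/mol above that of the hydrogen member.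

Now each transition state, with the bonds taken one at a time. By bond order is meant the Wiberg bond order in the IAO basis, by charge the IAO charge, at B3LYP-D3(BJ)/def2-SVP. C5-O9 is the breaking bond one atom from C3, and C1-C7 is the one on the other bridgehead. How far has each come in the two members? C5-O9 is further along than C1-C7 at the transition state of the 4-nitrophenyl member, and at the transition state of the hydrogen member, C1-C7 is less advanced than C5-O9. For the position along the path, the transition state is early in both members.

Next, the distances and charges. Across the two breaking bonds and their four atoms, the two members are about the same in the C1-C7 distance, the C5-O9 distance, the charge on C1, the charge on C5, the charge on O9 and the charge on C7, all at the transition state.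

At the end of the step, the reaction energy in electronic energy between the separate, relaxed molecules of the two sides at ωB97M-V/def2-TZVP//B3LYP-D3(BJ)/def2-SVP in the gas phase for the hydrogen member, -45.4 kcal/mol, and that for the 4-nitrophenyl member, -44.7 kcal/mol, are about the same.

Last, back to the barriers, now at the geometry's own level, where the barrier in electronic energy above the reactant at its lowest located minimum at B3LYP-D3(BJ)/def2-SVP in the gas phase for the hydrogen member, 13.9 kcal/mol, is lower than that for the 4-nitrophenyl member, 15.4 kcal/mol.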